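Let us begin with what the forecaster has on the board: the two structures, the bonds that change, the level, the medium and the question. It has no number from the calculation, neither an energy nor a distance. We write the step out in full: `N#CC[N:8]=[N+:9]=[N-:5].Fc1cccc([C:4]#[CH:3])c1>>N#CC[n:8]1[n:9][n:5][cH:3][c:4]1-c1cccc(F)c1`.

The step drawn here, read from left to right, is a 1,3-dipolar cycloaddition of an azide to an alkyne.

Partner A is `N#CC[N:8]=[N+:9]=[N-:5]`, which bears N5, N8 and N9, and partner B is `[CH:3]#[C:4]c1cccc(F)c1`, which bears C3 and C4.

Let us read the drawing together. Partner A is a chain of three nitrogens, N8, N9 and N5, and N8 carries a methylene group with a cyano group on it. Partner B has a triple bond between C3 and C4. C3 bears a hydrogen and C4 bears the fluorophenyl ring. Two bonds form, N8-C4 and N5-C3, so a five-membered ring closes from three nitrogens and two carbons. In the drawn product the aryl ring on C4 stands right beside the cyanomethyl group on N8.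

Now the reasoning from the structures alone. The forecaster reasoned that the cyanomethyl group would lower the empty orbital of partner A and bring the barrier down a little. It expected the fluorophenyl ring to make partner B a slightly poorer donor. That would give back part of the gain. The forecaster also expected the aryl ring and the cyanomethyl arm to get in each other's way at N8-C4, which would push the barrier up. The forecaster assumed that an uncatalysed addition of this kind would be slow by nature. Weighing all of this, the forecaster concluded that the barrier above the complex of the two partners should be a high one for a gas-phase step of two neutral molecules.

For the lengths, the forecaster expected N5-C3 to be somewhat shorter than N8-C4. It reasoned that C4 would be shielded by its aryl ring and less electrophilic than C3. Both distances should stay well beyond those of finished bonds. The forecaster pictured a ring only partly closed, and it concluded that the transition state would be central.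

Now we turn to the calculation. The path runs in one stage.

We take the terminal nitrogen and the terminal carbon to begin with. The optimised saddle point has N5-C3 measuring 2.12 Å at the transition state. The forecast of 2.17 Å for N5-C3 turned out 0.05 Å too long, which counts as a hit.

At the substituted nitrogen we find N8-C4 measuring 2.25 Å. The forecast of 2.32 Å for N8-C4 turned out 0.07 Å too long, which counts as a hit.

Set side by side, N5-C3 at the transition state, 2.12 Å, is shorter than N8-C4, 2.25 Å. For scale, the product has N5-C3 measuring 1.36 Å at the product end of the path and N8-C4 measuring 1.37 Å.

Distances alone make a poor yardstick, so we bring in a second one: by bond order is meant the Wiberg bond order in the IAO basis, by charge the IAO charge, at B3LYP-D3(BJ)/def2-SVP. In the calculation the two new bonds stand at N5-C3 with a bond order of 0.33 at the transition state and N8-C4 with a bond order of 0.23. The bonds already present in the partners stand at N8-N9 with a bond order of 1.43, N9-N5 with a bond order of 2.13 and C4-C3 with a bond order of 2.50. Measured against the whole path, N5-C3 has made 24% of its change in bond order, and N8-C4 has made 19% of its change in bond order. The two forming bonds have made 22% of their change in bond order on average. The blind forecast that the transition state would be central does not hold: the saddle point is early.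

Between the two molecules, partner B has given up 0.03 e of charge at the transition state, and partner A has taken up 0.03 e of charge at the transition state.

Now the energies. What follows is free energy (low modes after Grimme, 1 atm) at ωB97M-V/def2-TZVP on geometries from B3LYP-D3(BJ)/def2-SVP in the gas phase, with each barrier counted from the complex of the two partners, wherever nothing else is named.

Among the frontier orbitals, the gap from the HOMO of partner B to the LUMO of partner A at B3LYP-D3(BJ)/def2-SVP, 5.2 eV, is smaller than the gap from the HOMO of partner A to the LUMO of partner B at B3LYP-D3(BJ)/def2-SVP, 6.5 eV. Distortion comes next on the board: the electronic distortion energy of partner B at B3LYP-D3(BJ)/def2-SVP in the gas phase, 7.3 kcal/mol, is smaller than that of partner A, 19.5 kcal/mol. Against that cost stands an electronic interaction energy of -15.3 kcal/mol between the two distorted partners at the transition state at B3LYP-D3(BJ)/def2-SVP in the gas phase. The 19.5 kcal/mol of electronic energy to distort partner A, the 7.3 kcal/mol of electronic energy to distort partner B and the electronic interaction energy of -15.3 kcal/mol between them add up to the barrier of 11.5 kcal/mol in electronic energy above the separated molecules at B3LYP-D3(BJ)/def2-SVP in the gas phase.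

The ring closure comes with a reaction energy that comes to -61.2 kcal/mol between the minima at the two ends of the path, in free energy (low modes after Grimme, 1 atm) at ωB97M-V/def2-TZVP//B3LYP-D3(BJ)/def2-SVP in the gas phase.

That leaves the climb itself, a 24.1 kcal/mol barrier above the complex of the two partners, in free energy (low modes after Grimme, 1 atm) at ωB97M-V/def2-TZVP//B3LYP-D3(BJ)/def2-SVP in the gas phase. The blind forecast of 27.0 kcal/mol for the barrier in free energy (low modes after Grimme, 1 atm) above the complex of the two partners at ωB97M-V/def2-TZVP//B3LYP-D3(BJ)/def2-SVP in the gas phase turned out 2.9 kcal/mol too high.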